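The question is what "the barrier" of the step `CC(C)C[C:4](=[O:9])[N:1](C)[SiH3:2]>>CC(C)C/[C:4]([O:9][SiH3:2])=[N:1]\C` amounts to, and how far that number depends on the way it is quoted.

Si2-O9 has to be made and Si2-N1 has to be broken. One bond forms and one breaks, both at the silicon of the silyl group. In the reactant, C4 carries O9 as a carbonyl oxygen and N1 as an amide nitrogen, and N1 also bears a methyl group. In the product, N1-C4 rises to a double bond and C4-O9 drops to a single bond, while the methyl group stays on N1. N1 and O9 are both bonded to C4, so the silyl group travels between two neighbours of one carbon atom.

As drawn, from left to right, this step is a 1,3-shift of a silyl group from nitrogen to oxygen.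

Three things are open. How high does the saddle point stand above the reactant? How much does that height change when the same structures are taken to other levels of theory? And what does a continuum solvent do to it?

Energies are given in electronic energy at ωB97M-V/def2-TZVP//B3LYP-D3(BJ)/def2-SVP in the gas phase, unless something else is named, and a barrier is counted from the reactant at its lowest located minimum. In these terms the calculation arrives at a barrier of 11.0 kcal/mol in electronic energy above the reactant at its lowest located minimum at ωB97M-V/def2-TZVP//B3LYP-D3(BJ)/def2-SVP in the gas phase.

The same three structures serve for the comparison of levels. With the saddle point and the minima on both sides kept as optimised at B3LYP-D3(BJ)/def2-SVP, the barrier in electronic energy above the reactant at its lowest located minimum in the gas phase comes to 13.4 kcal/mol at B3LYP-D3(BJ)/def2-SVP, 11.8 kcal/mol at B3LYP/6-31G(d), 12.2 kcal/mol at B3LYP-D3(BJ)/def2-TZVP, 11.9 kcal/mol at PBE0-D3(BJ)/def2-SVP and 11.0 kcal/mol at ωB97M-V/def2-TZVP.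

Each level can also be set against the one that supplied the geometries. One comparison concerns the smallest basis in the series: in electronic energy in the gas phase, the change from B3LYP-D3(BJ)/def2-SVP to B3LYP/6-31G(d)//B3LYP-D3(BJ)/def2-SVP lowers the barrier, counted from the reactant at its lowest located minimum, by 1.6 kcal/mol (this shift includes the effect of dropping the dispersion correction). A second keeps the functional and changes the basis: in electronic energy in the gas phase, the change from B3LYP-D3(BJ)/def2-SVP to B3LYP-D3(BJ)/def2-TZVP//B3LYP-D3(BJ)/def2-SVP lowers the barrier, counted from the reactant at its lowest located minimum, by 1.2 kcal/mol. A third keeps the basis and changes the functional: in electronic energy in the gas phase, the change from B3LYP-D3(BJ)/def2-SVP to PBE0-D3(BJ)/def2-SVP//B3LYP-D3(BJ)/def2-SVP lowers the barrier, counted from the reactant at its lowest located minimum, by 1.5 kcal/mol.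

The solvents come last. Going from the gas phase to a conductor-like polarizable continuum model of acetonitrile at B3LYP-D3(BJ)/def2-SVP, in electronic energy, moves the barrier, counted from the reactant at its lowest located minimum, by 0.1 kcal/mol, which counts as about the same, and going from the gas phase to the SMD (solvation model based on density) continuum model of acetonitrile at B3LYP-D3(BJ)/def2-SVP, in electronic energy, moves the barrier, counted from the reactant at its lowest located minimum, by 0.7 kcal/mol, which counts as about the same. Another pair of shifts completes the series. Going from the gas phase to a conductor-like polarizable continuum model of toluene at B3LYP-D3(BJ)/def2-SVP, in electronic energy, moves the barrier, counted from the reactant at its lowest located minimum, by 0.1 kcal/mol, which counts as about the same, and going from the gas phase to the SMD (solvation model based on density) continuum model of toluene at B3LYP-D3(BJ)/def2-SVP, in electronic energy, moves the barrier, counted from the reactant at its lowest located minimum, by 0.4 kcal/mol, which counts as about the same.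

What remains is the end of the path, `C/N=C(\CC(C)C)O[SiH3]`, with the silyl group on oxygen. The step has a reaction energy in electronic energy between the minima at the two ends of the path at B3LYP-D3(BJ)/def2-SVP in the gas phase that comes to 4.8 kcal/mol. It has a reaction energy in electronic energy between the minima at the two ends of the path at ωB97M-V/def2-TZVP//B3LYP-D3(BJ)/def2-SVP in the gas phase that comes to 3.3 kcal/mol.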